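How high is the barrier of this step, and how far does that number differ from one level of theory to the next?

Begin with the ring of atoms in which the bonds change, and find it in the reaction as drawn: `CC/[CH:7]=[N+:9](/C)[O-:1].CO/[CH:5]=[CH:6]/C#N>>CC[C@H:7]1[N:9](C)[O:1][C@H:6](C#N)[C@H:5]1OC`. One molecule holds the chain O1, N9, C7, with a formal negative charge on O1 and a formal positive charge on N9. C7 carries an ethyl group and N9 a methyl group. In the other molecule C5 and C6 are joined by a double bond; C5 carries the methoxy group and C6 the cyano group. Two bonds form: C7-C5 and O1-C6. C7-N9 drops to a single bond, and C5-C6 drops to a single bond. At the saddle point the reacting atoms O1, N9, C7, C5 and C6 form a ring of five atoms, and the shape is endo, with the cyano group as the reference group.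

The step drawn here, read from left to right, is a 1,3-dipolar cycloaddition of a nitrone to an alkene.

The saddle point and the minima on both sides were optimised at B3LYP-D3(BJ)/def2-SVP, the geometry's own level. Every other level below is a single point on those geometries. Two things are open. How high does the saddle point stand above the separated molecules? And how far does that figure differ at each of the other levels?

Start at the geometry's own level, with one convention: unless something else is named, an energy here is an electronic energy at B3LYP-D3(BJ)/def2-SVP in the gas phase and a barrier is counted from the separated molecules. The step has to clear a barrier of 16.3 kcal/mol in electronic energy above the separated molecules at B3LYP-D3(BJ)/def2-SVP in the gas phase. It also comes with a -16.9 kcal/mol reaction energy in electronic energy between the separate, relaxed molecules of the two sides at B3LYP-D3(BJ)/def2-SVP in the gas phase.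

Two of the other levels share one functional and differ in basis set, and it helps to take them as a pair. The first of the pair gives a barrier of 17.6 kcal/mol in electronic energy above the separated molecules at M06-2X/6-31G(d)//B3LYP-D3(BJ)/def2-SVP in the gas phase. It also gives a -27.6 kcal/mol reaction energy in electronic energy between the separate, relaxed molecules of the two sides at M06-2X/6-31G(d)//B3LYP-D3(BJ)/def2-SVP in the gas phase. As for the shift, in electronic energy in the gas phase, the change from B3LYP-D3(BJ)/def2-SVP to M06-2X/6-31G(d)//B3LYP-D3(BJ)/def2-SVP raises the barrier, counted from the separated molecules, by 1.3 kcal/mol.

What happens with the other basis set of the pair? The calculation gives a barrier of 21.3 kcal/mol in electronic energy above the separated molecules at M06-2X/6-311+G(d,p)//B3LYP-D3(BJ)/def2-SVP in the gas phase. Beside it stands a -22.1 kcal/mol reaction energy in electronic energy between the separate, relaxed molecules of the two sides at M06-2X/6-311+G(d,p)//B3LYP-D3(BJ)/def2-SVP in the gas phase. For this level the shift is plain too: in electronic energy in the gas phase, the change from B3LYP-D3(BJ)/def2-SVP to M06-2X/6-311+G(d,p)//B3LYP-D3(BJ)/def2-SVP raises the barrier, counted from the separated molecules, by 5.0 kcal/mol.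

Now take a different functional on the basis set of the geometry's own level. This single point yields a barrier of 18.2 kcal/mol in electronic energy above the separated molecules at ωB97X-D/def2-SVP//B3LYP-D3(BJ)/def2-SVP in the gas phase. With it comes a -23.8 kcal/mol reaction energy in electronic energy between the separate, relaxed molecules of the two sides at ωB97X-D/def2-SVP//B3LYP-D3(BJ)/def2-SVP in the gas phase. In electronic energy in the gas phase, the change from B3LYP-D3(BJ)/def2-SVP to ωB97X-D/def2-SVP//B3LYP-D3(BJ)/def2-SVP raises the barrier, counted from the separated molecules, by 1.9 kcal/mol.

One level remains, and it differs from the geometry's own level in both functional and basis set. On the same structures it has a barrier of 20.2 kcal/mol in electronic energy above the separated molecules at PBE0-D3(BJ)/def2-TZVP//B3LYP-D3(BJ)/def2-SVP in the gas phase. Its figure for the whole step is a -18.2 kcal/mol reaction energy in electronic energy between the separate, relaxed molecules of the two sides at PBE0-D3(BJ)/def2-TZVP//B3LYP-D3(BJ)/def2-SVP in the gas phase. In electronic energy in the gas phase, the change from B3LYP-D3(BJ)/def2-SVP to PBE0-D3(BJ)/def2-TZVP//B3LYP-D3(BJ)/def2-SVP raises the barrier, counted from the separated molecules, by 3.9 kcal/mol.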